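`C[CH2:4][OH:6].CCOC(C)(C)[CH:2]=[O:5]>>C[CH:4]=[O:6].CCOC(C)(C)[CH2:2][OH:5]`

`C[CH2:4][OH:6].COC(C)(C)[CH:2]=[O:5]>>C[CH:4]=[O:6].COC(C)(C)[CH2:2][OH:5]`

Read from left to right, both reactions drawn here are of one class: each is an uncatalysed transfer of two hydrogens from an alcohol to a carbonyl group.

The single change between the two structures lies in the aldehyde: the ethoxy member carries an ethoxy group where the methoxy member carries a methoxy group. This group stands on the carbon bonded to C2, which also bears two methyl groups. It thus sits next to a reacting atom and on none itself. The alcohol in both members is ethanol: C4 is its carbinol carbon and bears H4, and O6 is its hydroxyl oxygen and bears H6. In the aldehyde, C2 is the carbonyl carbon and O5 the carbonyl oxygen. Two bonds form, H4-C2 and H6-O5, and two break, H4-C4 and O6-H6. C4-O6 rises to a double bond, and C2-O5 drops to a single bond. Ethanol becomes acetaldehyde in both members. The aldehyde becomes a primary alcohol, in which C2 is a methylene carbon bearing the former H4 and the hydroxyl oxygen O5. The product of the ethoxy member keeps its ethoxy group, and that of the methoxy member keeps its methoxy group, each on the same carbon as in the aldehyde.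

No lower barrier is named where the two lie within 1.0 kcal/mol; the two barriers have one kind of zero: the separated molecules; each structure is the one optimised at B3LYP-D3(BJ)/def2-SVP, whatever the level of its energy; all barriers here are electronic energies in the gas phase. The ethoxy member's barrier stands at 16.7 kcal/mol and the methoxy member's at 16.6 kcal/mol at B3LYP-D3(BJ)/def2-SVP; the gap, 0.1 kcal/mol, is too close to call. At B3LYP-D3(BJ)/def2-TZVP, the ethoxy member has a barrier of 23.9 kcal/mol and the methoxy member one of 22.3 kcal/mol; the methoxy member's is the lower by 1.6 kcal/mol. Going from B3LYP-D3(BJ)/def2-SVP to B3LYP-D3(BJ)/def2-TZVP, the barrier of the ethoxy member moves by +7.2 kcal/mol, that of the methoxy member by +5.7 kcal/mol; the methoxy member's barrier less the ethoxy member's makes a gap of -0.1 kcal/mol before the change and of -1.6 kcal/mol after, a move of 1.5 kcal/mol. With 250 pairs of 226 reactions of this class counted, 5.5 kcal/mol is the median size of a barrier's move and 0.4 kcal/mol that of a gap's; eight of ten gaps move by 0.8 kcal/mol or less; of the 136 pairs whose gap is called at B3LYP-D3(BJ)/def2-SVP, the order is kept at B3LYP-D3(BJ)/def2-TZVP by 104, turned round by none and too close to call for 32; this pair is among those counted. Should a further pair of this class come up, what the gap is at B3LYP-D3(BJ)/def2-SVP serves as the estimate at B3LYP-D3(BJ)/def2-TZVP, and 0.8 kcal/mol is what eight of ten keep within; a barrier by itself moves by 5.5 kcal/mol in the median, at least twice as far as a gap (0.4 kcal/mol); how true either level is lies outside these numbers. Worked on this pair: a move of 1.5 kcal/mol, beyond the 0.8 kcal/mol that eight of ten keep; and an order that cannot be called at B3LYP-D3(BJ)/def2-SVP is called at B3LYP-D3(BJ)/def2-TZVP: the lower barrier is the methoxy member's.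

How often such an estimate holds was counted on some computed cases of the class; for further cases it may hold less often.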